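The two partners carry their groups directly on the reacting carbons. The diene `C/[CH:5]=[CH:6]/[CH:9]=[CH:3]/OC` is the chain C3, C9, C6, C5: a methoxy group stands on the terminal carbon C3, a methyl group stands on the other terminal carbon C5, and C9 and C6 bear hydrogen alone. The dienophile `O=C/[CH:2]=[CH:4]/Cl` has the aldehyde group on C2 and the chlorine atom on C4. Both ends of each partner are substituted and differ from each other, so two pairings of the ends are open. Paths 1 and 2 join C5 to C2 and C3 to C4, and paths 3 and 4 join C5 to C4 and C3 to C2. On all four paths two new carbon-carbon bonds form, C6-C9 rises to a double bond, C5-C6 and C9-C3 drop to single bonds, and C2-C4 drops to a single bond. Each pairing comes in two forms: path 1 is endo and path 2 exo, path 3 is endo and path 4 exo, and in all four the reacting atoms form a ring of six atoms, with the diene s-cis. The adducts are `CO[C@H]1C=C[C@@H](C)[C@@H](C=O)[C@@H]1Cl` from path 1, `CO[C@H]1C=C[C@@H](C)[C@H](C=O)[C@H]1Cl` from path 2, `CO[C@@H]1C=C[C@H](C)[C@@H](Cl)[C@@H]1C=O` from path 3 and `CO[C@H]1C=C[C@@H](C)[C@@H](Cl)[C@@H]1C=O` from path 4. In the adducts of paths 1 and 2 the carbon bearing chlorine stands next to the carbon bearing the methoxy group; in those of paths 3 and 4 the carbon bearing the aldehyde group stands there.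

The forecaster reasoned that the methoxy group would push electron density toward the far terminus and make C5 the most nucleophilic site. The forecaster judged that the methyl group on C5 would be too weak a donor to reverse this. In the dienophile, the aldehyde group was expected to draw density most strongly from C4, and that carbon should be the most electrophilic site despite its chlorine. The forecaster argued that joining C5 to C4 and C3 to C2 would be the best matched pairing. Paths 3 and 4 should then lie clearly below paths 1 and 2, which were expected to pair the ends poorly. Within each pairing, the forecaster expected that the endo path would have the lower barrier, with the carbonyl able to interact with the diene orbitals. The gap between endo and exo was expected to be smaller than the gap between the two pairings.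

What follows is electronic energy at ωB97M-V/def2-TZVP on geometries from B3LYP-D3(BJ)/def2-SVP in the gas phase wherever nothing else is named, with each barrier counted from the separated molecules. The blind forecast that the barriers would rise in the order path 3, path 4, path 1 and path 2 holds as far as the calculation tells them apart: in rising order of the barrier in electronic energy above the separated molecules at ωB97M-V/def2-TZVP//B3LYP-D3(BJ)/def2-SVP in the gas phase: path 3, 14.9 kcal/mol, and path 4, 15.8 kcal/mol, about the same; path 1, 18.0 kcal/mol, and path 2, 18.9 kcal/mol, about the same.

Within the pairing of C5 with C4, the barrier in electronic energy above the separated molecules at ωB97M-V/def2-TZVP//B3LYP-D3(BJ)/def2-SVP in the gas phase of path 4 and that of path 3 lie 0.9 kcal/mol apart, which counts as about the same. Path 3 and path 4 lie too close to name a winner. Across the two endo paths, the barrier in electronic energy above the separated molecules at ωB97M-V/def2-TZVP//B3LYP-D3(BJ)/def2-SVP in the gas phase of path 3 lies 3.1 kcal/mol below that of path 1. The whole series spans a range of 4.0 kcal/mol between the lowest and the highest value of the barrier in electronic energy above the separated molecules at ωB97M-V/def2-TZVP//B3LYP-D3(BJ)/def2-SVP in the gas phase in the series.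

The saddle points now come into view, each with its two forming bonds. The bond orders are of Wiberg's kind, in the IAO basis, at B3LYP-D3(BJ)/def2-SVP. Path 1 joins C5 to C2 and C3 to C4: C3-C4 at the transition state of path 1, 2.12 Å, is shorter than C5-C2, 2.27 Å. C5-C2 has made 33% of its change in bond order at the transition state of path 1, and C3-C4 has made 45% of its change in bond order. Path 2 forms these two bonds as well: C5-C2 at the transition state of path 2, 2.37 Å, is longer than C3-C4, 2.09 Å. C5-C2 has made 30% of its change in bond order at the transition state of path 2, and C3-C4 has made 44% of its change in bond order.

Path 3 joins C5 to C4 and C3 to C2: C5-C4 at the transition state of path 3, 2.02 Å, is shorter than C3-C2, 2.57 Å. C5-C4 has made 50% of its change in bond order at the transition state of path 3, and C3-C2 has made 18% of its change in bond order. Of this pair of bonds, at the transition state of path 3, C5-C4 is further along than C3-C2. Path 4 forms these two bonds too: C3-C2 at the transition state of path 4, 2.60 Å, is longer than C5-C4, 2.02 Å. C5-C4 has made 48% of its change in bond order at the transition state of path 4, and C3-C2 has made 19% of its change in bond order. Read from the bond orders of this exo path, C5-C4 is further along than C3-C2 at the transition state of path 4. On the position of the saddle points along the path, the transition state is early in all four paths.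

Now the products: in rising order of the reaction energy in electronic energy between the separate, relaxed molecules of the two sides at ωB97M-V/def2-TZVP//B3LYP-D3(BJ)/def2-SVP in the gas phase: path 3, -41.4 kcal/mol; path 1, -39.8 kcal/mol, and path 4, -39.7 kcal/mol, and path 2, -39.4 kcal/mol, about the same.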